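Reactant `CS[C@@H]1[C@@H:8]2[CH:6]=[N:2][C@@:3](C)([N:5]=[N:4]2)[C@H]1C`: C3 carries a methyl group and is bonded to N2 and N5, and the ring carbon next to it carries a second methyl group. C8 carries a hydrogen and is bonded to C6 and N4, and its other neighbour is the ring carbon with the methylthio group. C6 carries a hydrogen and is doubly bonded to N2. Three two-atom bridges join C3 and C8: N2 and C6, N5 and N4, and the two substituted carbons.

The step: `CS[C@H]1[C@H](C)[C@@:3]2(C)[N:2]=[CH:6][C@@H:8]1[N:4]=[N:5]2>>CS[C@H]1[C@H](C)[C:3](C)=[N:2][CH:6]=[CH:8]1.[N:4]#[N:5]`. C3-N5 breaks and N4-C8 breaks, and N4 and N5 leave as dinitrogen, `N#N`. C3-N2 rises to a double bond, C8-C6 rises to a double bond, N4-N5 rises to a triple bond, and C6-N2 drops to a single bond. What remains is the six-membered ring of `CS[C@@H]1C=CN=C(C)[C@H]1C`, with the methyl and methylthio groups still on it.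

The saddle point and the minima on both sides were optimised at B3LYP-D3(BJ)/def2-SVP in the gas phase. Every other level here is a single point on those geometries. Questions for myself: how high is the barrier, what is the reaction energy, and how far does each number differ from level to level?

Barriers are counted from the reactant at its lowest located minimum; unless something else is named they are given in electronic energy, in the gas phase, at B3LYP-D3(BJ)/def2-SVP. The calculation finds a 5.9 kcal/mol barrier in electronic energy above the reactant at its lowest located minimum at B3LYP-D3(BJ)/def2-SVP in the gas phase. For the two sides of the step there is a reaction energy in electronic energy between the separate, relaxed molecules of the two sides at B3LYP-D3(BJ)/def2-SVP in the gas phase that comes to -32.7 kcal/mol.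

Next, the basis set changes and the functional stays. Single points on the same geometries yield a 5.7 kcal/mol barrier in electronic energy above the reactant at its lowest located minimum at B3LYP-D3(BJ)/6-31G(d)//B3LYP-D3(BJ)/def2-SVP in the gas phase. The figure for the two sides is a reaction energy in electronic energy between the separate, relaxed molecules of the two sides at B3LYP-D3(BJ)/6-31G(d)//B3LYP-D3(BJ)/def2-SVP in the gas phase that comes to -31.4 kcal/mol. Set against B3LYP-D3(BJ)/def2-SVP, B3LYP-D3(BJ)/6-31G(d)//B3LYP-D3(BJ)/def2-SVP moves the barrier, counted from the reactant at its lowest located minimum, by 0.2 kcal/mol, which counts as about the same, both in electronic energy in the gas phase.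

Now the other level, where functional and basis set both change in one move. Here single points on those geometries yield an 8.2 kcal/mol barrier in electronic energy above the reactant at its lowest located minimum at M06-2X/6-311+G(d,p)//B3LYP-D3(BJ)/def2-SVP in the gas phase. For the two sides there is a reaction energy in electronic energy between the separate, relaxed molecules of the two sides at M06-2X/6-311+G(d,p)//B3LYP-D3(BJ)/def2-SVP in the gas phase that comes to -35.6 kcal/mol. Set against B3LYP-D3(BJ)/def2-SVP, M06-2X/6-311+G(d,p)//B3LYP-D3(BJ)/def2-SVP raises the barrier, counted from the reactant at its lowest located minimum, by 2.2 kcal/mol, both in electronic energy in the gas phase.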